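`CN(C)C(=O)[C:3](/[CH:8]=[N:9]/C)=[N+:1]=[N-:2]`

One carbon, C3, carries both the diazo group and the carbonyl carbon of a dimethylamide group, and its third neighbour is the imine carbon C8, in `CN(C)C(=O)[C:3](/[CH:8]=[N:9]/C)=[N+:1]=[N-:2]>>CN(C)C(=O)[c:3]1[cH:8][n:9](C)[n:2][n:1]1`. As drawn, from left to right, this step is a ring closure of an alpha-diazoimine to a 1,2,3-triazole. In the reactant the reacting atoms form an open chain of five, N2, N1, C3, C8 and N9, with the two diazo nitrogen atoms at one end and the imine nitrogen at the other. N1 is the inner diazo nitrogen: it is bonded to C3 and bears the formal positive charge. N2 is the terminal nitrogen: it is bonded to N1 alone and bears the formal negative charge. C8 carries one hydrogen and a double bond to N9. N9 carries a methyl group and stands two bonds from C3. The dimethylamide group remains on C3 throughout, with two methyl groups on its nitrogen, and neither that nitrogen nor the carbonyl oxygen takes part in a bond that changes. N2 and N9, the two ends of the chain, have no bond between them in the reactant. The one bond that forms is N9-N2, which joins those ends. N9-C8 and C3-N1 drop to single bonds, and C8-C3 rises to a double bond. N1-N2 is drawn as a double bond in the reactant. The product is a neutral five-membered ring of C3, C8, N9, N2 and N1, with no formal charges, in which N9 bears the methyl group, C8 its hydrogen and C3 the dimethylamide group. Electronic energies in the gas phase, barriers from the reactant at its lowest located minimum; both levels on geometries from B3LYP-D3(BJ)/def2-SVP. At B3LYP-D3(BJ)/def2-SVP this step's barrier is 5.7 kcal/mol, at B3LYP-D3(BJ)/def2-TZVP 7.4 kcal/mol: a move by +1.7 kcal/mol. In its class, 65 steps computed alike, the same change comes to +1.0 kcal/mol in the median and to between +0.4 kcal/mol and +1.3 kcal/mol in eight of ten: this step lies over the upper end of that span. The barrier at B3LYP-D3(BJ)/def2-SVP with the class's median added came within 0.6 kcal/mol of the barrier at B3LYP-D3(BJ)/def2-TZVP in eight of ten or more of these steps: allow for as much on a next step of the class. For this step the sum did not come within the allowance: 6.7 kcal/mol, 0.7 kcal/mol from its barrier at B3LYP-D3(BJ)/def2-TZVP; without the median added the miss is 1.7 kcal/mol; this step is itself among the 65 steps counted.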